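Which bonds change in the reaction `O=C[C:8]([CH:5]=[CH2:4])=[CH2:1].C1CC[C:2](=[S:9])C1>>O=C[C:8]1=[CH:5][CH2:4][C:2]2(CCCC2)[S:9][CH2:1]1`, and what barrier does the calculation give for it? Two new bonds have to be made, C4-C2 and C1-S9, and C2-S9, C4-C5 and C8-C1 each drop to a single bond. The step drawn here, read from left to right, is a hetero-Diels-Alder reaction of a diene with a thiocarbonyl compound. The diene is `[CH2:4]=[CH:5][C:8](=[CH2:1])C=O`: its four-carbon chain runs C1, C8, C5, C4, with methylene ends at C1 and C4, one hydrogen on C5 and a formyl group on C8. The thiocarbonyl compound is `[S:9]=[C:2]1CCCC1`, a five-membered carbon ring in which C2 carries S9 as a double-bonded sulfur and has a ring methylene group on each side. S9 joins C1, the methylene end on the formyl-bearing carbon, and C2 joins C4, the methylene end on C5. C5-C8 rises to a double bond. The product `O=C[C:8]1=[CH:5][CH2:4][C:2]2(CCCC2)[S:9][CH2:1]1` holds a new six-membered ring of C1, C8, C5, C4, C2 and S9. In it C2 is a spiro carbon shared with the five-membered ring, bearing S9, C4 and its two ring methylene groups, and S9 is a ring sulfur bonded to C1 and C2. Electronic energies in the gas phase, barriers from the separated molecules; both levels on geometries from B3LYP-D3(BJ)/def2-SVP. At B3LYP/def2-SVP this step's barrier is 17.5 kcal/mol, at B3LYP-D3(BJ)/def2-SVP 6.0 kcal/mol: a move by -11.5 kcal/mol. The 148 steps of its class computed alike show -12.4 kcal/mol in the median for that change, eight of ten between -14.7 kcal/mol and -9.6 kcal/mol: this step lies inside that span. The class's median added to the barrier at B3LYP/def2-SVP estimates the barrier at B3LYP-D3(BJ)/def2-SVP for a next step computed alike, 2.8 kcal/mol being the allowance: in the class itself that held for eight of ten or more of the steps. The bare distance between this step's two barriers is 11.5 kcal/mol; the median puts the sum at 5.1 kcal/mol, a distance of 0.9 kcal/mol: within the allowance. The 148 steps counted include this step.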